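`Br[C:9]#[N+:3][O-:4].C[C:6]1=[CH:8]CCC1=O>>C[C@@:6]12C(=O)CC[C@@H:8]1[C:9](Br)=[N:3][O:4]2`

`Br[C:9]#[N+:3][O-:4].CO[C:6]1=[CH:8]CCC1=O>>CO[C@:6]12C(=O)CC[C@H:8]1[C:9](Br)=[N:3][O:4]2`

Read from left to right, both reactions drawn here are of one class: each is a 1,3-dipolar cycloaddition of a nitrile oxide to an alkene.

One group separates the two structures: the substituent on C6 is a methyl group in the methyl member and a methoxy group in the methoxy member. The rest of both drawings is identical. One partner in each is bromonitrile oxide, a short chain with bromine on C9, then N3 with the formal positive charge, then O4 with the formal negative charge. The other partner is a five-membered ring ketone with a double bond between C6 and C8; C6 is bonded directly to the carbonyl carbon, and C8 carries a hydrogen. In both members, two bonds form: C9-C8 and O4-C6. C8-C6 drops to a single bond and C9-N3 drops to a double bond. The changed group sits on C6 itself, an atom that gains a bond, and is attached there through its methyl carbon or its methoxy oxygen. Each product has two fused rings: a new five-membered ring of O4, N3, C9, C8 and C6 shares the C6-C8 bond with the original ring, whose ketone remains. Bromine stays on C9, and C8 keeps its hydrogen. C6 ends up bonded to O4, C8, the carbonyl carbon and the changed group.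

Every barrier below is an electronic energy in the gas phase; gaps of 1.0 kcal/mol or less are left uncalled; the energies at both levels rest on the geometries optimised at B3LYP-D3(BJ)/def2-SVP; the two barriers have the same kind of zero: the separated molecules. The methyl member comes to a barrier of 14.1 kcal/mol at M06-2X/def2-TZVP, the methoxy member to one of 11.4 kcal/mol; between the two lies a gap of 2.7 kcal/mol, the methoxy member being the lower. At ωB97M-V/def2-TZVP the barrier is 10.9 kcal/mol for the methyl member and 8.8 kcal/mol for the methoxy member; the methoxy member's is the lower by 2.1 kcal/mol. Going from M06-2X/def2-TZVP to ωB97M-V/def2-TZVP, the barrier of the methyl member moves by -3.2 kcal/mol, that of the methoxy member by -2.6 kcal/mol: the gap (the methoxy member's barrier less the methyl member's) goes from -2.7 kcal/mol to -2.1 kcal/mol and so moves by 0.6 kcal/mol. With 865 pairs of 961 reactions of this class counted, the sizes of the moves have these medians: 3.1 kcal/mol for a barrier, 0.2 kcal/mol for a gap; for eight of ten gaps the move is 0.6 kcal/mol or less; of the 479 pairs whose gap is called at M06-2X/def2-TZVP, the order at ωB97M-V/def2-TZVP is the same in 462, the reverse in none and too close to call in 17; this pair is one of those counted. With a further pair of the class in view, the gap at ωB97M-V/def2-TZVP is estimated as the gap at M06-2X/def2-TZVP, plus or minus 0.6 kcal/mol in eight cases of ten; against a gap's 0.2 kcal/mol, a barrier's own median move is 3.1 kcal/mol: twice as much or more; what is counted is what the change of level does to a pair's gap, not the error of either level. Worked on this pair: a move of 0.6 kcal/mol, within the allowance of 0.6 kcal/mol; the pair's order holds: the methoxy member has the lower barrier at M06-2X/def2-TZVP and at ωB97M-V/def2-TZVP.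

How often such an estimate holds was counted on some computed cases of the class; for further cases it may hold less often.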